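`c1ccc([C:10]([CH:9]=[C:7]=[O:4])=[O:1])cc1.CCO[C:5]#[CH:2]>>CCO[c:5]1[o:1][c:10](-c2ccccc2)[cH:9][c:7](=[O:4])[cH:2]1`

`c1ccc([C:10]([CH:9]=[C:7]=[O:4])=[O:1])cc1.CS[C:5]#[CH:2]>>CS[c:5]1[o:1][c:10](-c2ccccc2)[cH:9][c:7](=[O:4])[cH:2]1`

Each of the two reactions drawn here, read from left to right, is a [4+2] cycloaddition of an alpha-oxoketene with an alkyne to a 4H-pyran-4-one.

In the ethoxy member and the methylthio member the alpha-oxoketene is the same molecule. Its C10 carries a phenyl ring, is double-bonded to O1 and is singly bonded to C9. C9 carries one hydrogen and is double-bonded to the ketene carbon C7, which is in turn double-bonded to O4. The partner in each member is a terminal alkyne, with a triple bond C5-C2 and one hydrogen on C2. In both reactions two new bonds form, O1-C5 and C7-C2, and no bond breaks. As drawn, O1-C10 drops to a single bond, C9-C7 drops to a single bond, C10-C9 rises to a double bond, and the triple bond C5-C2 becomes a double bond. The one group that is changed stands on C5 of the alkyne. The ethoxy member has an ethyl group joined to C5 through an oxygen atom, and the methylthio member has a methyl group joined to C5 through a sulfur atom. The group therefore sits directly on a reacting atom, the atom that gains the new bond O1-C5. Each product has a six-membered ring containing one oxygen atom. The ring runs through O1, C5, C2, C7, C9 and C10, with O4 as a carbonyl oxygen on C7, the phenyl ring on C10, and the ethoxy or methylthio group on C5.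

Both kinds of energy rest on the geometries computed at B3LYP-D3(BJ)/def2-SVP, and the harmonic frequencies are computed there too; a barrier means, for both members, the height above the separated molecules; gaps of 1.0 kcal/mol or less are left uncalled; the numbers compared are barriers at B3LYP-D3(BJ)/def2-SVP in the gas phase; zero-point-corrected means that the zero-point energy of the harmonic vibrations is added to the electronic energy.

For the ethoxy member the barrier in electronic energy is 2.1 kcal/mol, for the methylthio member it is 5.2 kcal/mol, a gap of 3.1 kcal/mol with the ethoxy member as the lower.

The ethoxy member's barrier stands at 2.9 kcal/mol and the methylthio member's at 6.1 kcal/mol in the zero-point-corrected energy: the ethoxy member has the lower one, by 3.2 kcal/mol.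

Between electronic energy and the zero-point-corrected energy the two barriers move by +0.8 kcal/mol (the ethoxy member) and +0.9 kcal/mol (the methylthio member); the gap between the two, counted as the methylthio member's barrier less the ethoxy member's, changes from +3.1 kcal/mol to +3.2 kcal/mol, by 0.1 kcal/mol.

With 299 pairs of 216 reactions of this class counted, the sizes of the moves have these medians: 1.0 kcal/mol for a barrier, 0.1 kcal/mol for a gap; for eight of ten gaps the move is 0.2 kcal/mol or less; 196 of the pairs have a gap that is called in electronic energy: in the zero-point-corrected energy the order is kept in 194 of these, turned round in none and too close to call in 2; this pair is one of those counted.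

Turning to a further pair of the class, carry the gap over from electronic energy to the zero-point-corrected energy unchanged and allow 0.2 kcal/mol, which covers eight cases of ten; against a gap's 0.1 kcal/mol, a barrier's own median move is 1.0 kcal/mol: twice as much or more; how true the harmonic treatment is lies outside these numbers.

This pair's gap moves by 0.1 kcal/mol, within the 0.2 kcal/mol that eight of ten keep; and the order stands: the lower barrier is the ethoxy member's in electronic energy and in the zero-point-corrected energy.

How often such an estimate holds was counted on some computed cases of the class; for further cases it may hold less often.

On the same geometries the more reliable ωB97M-V/def2-TZVP gives electronic barriers of 8.8 kcal/mol for the ethoxy member and 13.2 kcal/mol for the methylthio member.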